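`CC(C)/[CH:1]=[S+:9]/[O-:4].C[C:6]#[C:5]Br>>CC(C)[C@@H:1]1[S:9][O:4][C:5](Br)=[C:6]1C`

`Clc1ccc(/[CH:1]=[S+:9]/[O-:4])cc1.C[C:6]#[C:5]Br>>C[C:6]1=[C:5](Br)[O:4][S:9][C@@H:1]1c1ccc(Cl)cc1`

Read from left to right, both reactions drawn here are of one class: each is a 1,3-dipolar cycloaddition of a sulfine (a thiocarbonyl oxide) to an alkyne.

Same in both the isopropyl member and the 4-chlorophenyl member: the alkyne partner and the sulfine core. The alkyne carries a methyl group on C6 and a bromine atom on C5, with a triple bond between C5 and C6. The sulfine is a three-atom unit: C1 is double-bonded to S9 and S9 is bonded to O4, with a formal plus charge on S9 and a formal minus charge on O4. C1 also carries one hydrogen. Two bonds form: C1-C6 and O4-C5. C1-S9 drops to a single bond, C6-C5 drops to a double bond, and no bond breaks as drawn. The one group changed is the one on C1. The isopropyl member has an isopropyl group there, joined through its branching carbon; the 4-chlorophenyl member has a benzene ring there, with chlorine para to the ring carbon bonded to C1. In each member, the changed group sits directly on an atom that gains a bond. Each product is an uncharged five-membered ring running C1, S9, O4, C5, C6, with bromine on C5, methyl on C6, and the hydrogen and the member's group on C1.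

Which barrier is the lower is said only for gaps over 1.0 kcal/mol; the numbers compared are electronic energies at B3LYP-D3(BJ)/def2-SVP; one set of geometries, from the gas phase, serves both media; the zero of both barriers is the separated molecules.

In the gas phase, the isopropyl member has a barrier of 14.0 kcal/mol and the 4-chlorophenyl member one of 11.6 kcal/mol: the 4-chlorophenyl member has the lower one, by 2.4 kcal/mol.

The isopropyl member's barrier stands at 15.7 kcal/mol and the 4-chlorophenyl member's at 13.7 kcal/mol in a conductor-like polarizable continuum model of acetonitrile; between the two lies a gap of 2.0 kcal/mol, the 4-chlorophenyl member being the lower.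

The barriers move by +1.7 kcal/mol for the isopropyl member and by +2.1 kcal/mol for the 4-chlorophenyl member between the gas phase and the conductor-like model of acetonitrile; with its sign, as the 4-chlorophenyl member's barrier less the isopropyl member's, the gap reads -2.4 kcal/mol and then -2.0 kcal/mol: a move of 0.4 kcal/mol.

With 562 pairs of 457 reactions of this class counted, the same change of medium moves a barrier by 3.0 kcal/mol in the median and a pair's gap by 0.4 kcal/mol, sizes without sign; eight of ten gaps move by 1.0 kcal/mol or less; 276 of the pairs have a gap that is called in the gas phase: in the conductor-like model of acetonitrile the order is kept in 221 of these, turned round in 1 and too close to call in 54; this pair is among those counted.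

When a further pair of the class is taken up, the estimate of the gap in the conductor-like model of acetonitrile is the gap in the gas phase, to within 1.0 kcal/mol in eight cases of ten; a single barrier is another matter: its median move, 3.0 kcal/mol, is at least twice the gap's, 0.4 kcal/mol; none of these numbers says how accurate the continuum model is.

Here the gap moves by 0.4 kcal/mol and so lies within the 1.0 kcal/mol that eight of ten keep; the pair's order holds: the 4-chlorophenyl member has the lower barrier in the gas phase and in the conductor-like model of acetonitrile.

How often such an estimate holds was counted on some computed cases of the class; for further cases it may hold less often.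

A basis as small as def2-SVP describes oxidised sulfur poorly. With the geometries unchanged, a better level, ωB97M-V/def2-TZVP, gives gas-phase barriers of 24.1 kcal/mol for the isopropyl member and 20.9 kcal/mol for the 4-chlorophenyl member.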